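The starting material `C[CH:9](C)[CH2:6][S@:7](C)=[O:3]` is a sulfoxide. Sulfur S7 carries a methyl group, the oxygen O3 and the methylene carbon C6. Next to C6 sits C9, which bears two methyl groups and one hydrogen, H9. So the oxygen on sulfur and a hydrogen on carbon are separated by a short chain: O3, S7, C6, C9, H9.

The products are the alkene `[CH2:6]=[C:9](C)C` and the sulfur fragment `C[S:7][OH:3]`. Reading one side against the other tells which bonds have to change. H9-O3 forms. H9-C9 breaks. C6-S7 breaks. C9-C6 rises to a double bond, and S7-O3 drops to a single bond. Nothing from outside is needed, as the molecule holds both the hydrogen and the oxygen that takes it. At the saddle point the reacting atoms form a ring of five atoms.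

One molecule becomes two, and a hydrogen changes its partner along the way. How high is the climb to that ring? And how much does the answer depend on the method that is asked? A word on conventions comes before any energy: the level is B3LYP-D3(BJ)/def2-SVP in the gas phase and the energies are given in electronic energy, unless something else is named; a barrier is counted from the reactant at its lowest located minimum.

For the climb, the calculation gives a 24.8 kcal/mol barrier in electronic energy above the reactant at its lowest located minimum at B3LYP-D3(BJ)/def2-SVP in the gas phase. For the two sides of the equation it gives a reaction energy of 8.8 kcal/mol in electronic energy between the separate, relaxed molecules of the two sides at B3LYP-D3(BJ)/def2-SVP in the gas phase.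

Now the same structures go to a second functional with the same basis set. The calculation then gives a 29.9 kcal/mol barrier in electronic energy above the reactant at its lowest located minimum at ωB97X-D/def2-SVP//B3LYP-D3(BJ)/def2-SVP in the gas phase. Set against the starting value, going from B3LYP-D3(BJ)/def2-SVP to ωB97X-D/def2-SVP//B3LYP-D3(BJ)/def2-SVP, in electronic energy in the gas phase, raises the barrier, counted from the reactant at its lowest located minimum, by 5.1 kcal/mol. The balance between sulfoxide and fragments comes out as a reaction energy of 9.2 kcal/mol in electronic energy between the separate, relaxed molecules of the two sides at ωB97X-D/def2-SVP//B3LYP-D3(BJ)/def2-SVP in the gas phase.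

The third method changes both the functional and the basis set. Here the calculation gives a 36.8 kcal/mol barrier in electronic energy above the reactant at its lowest located minimum at M06-2X/def2-TZVP//B3LYP-D3(BJ)/def2-SVP in the gas phase. The products come out with a reaction energy of 14.7 kcal/mol in electronic energy between the separate, relaxed molecules of the two sides at M06-2X/def2-TZVP//B3LYP-D3(BJ)/def2-SVP in the gas phase. As for the distance from the starting value, going from B3LYP-D3(BJ)/def2-SVP to M06-2X/def2-TZVP//B3LYP-D3(BJ)/def2-SVP, in electronic energy in the gas phase, raises the barrier, counted from the reactant at its lowest located minimum, by 12.0 kcal/mol.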